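The forecaster had before it only the drawn structures, the list of bonds that change, and the method and medium of the calculation; it had no energy, no length and no bond order. The reactant `Cn1[cH:5][cH:2][cH:7][c:9]1O` is a five-membered ring of one nitrogen and four carbons, with a methyl group on nitrogen and a hydroxy group on C9. In the product `CN1[C@@H:5]2[CH:2]=[CH:7][C@@:9]21O` the two carbons that flank the nitrogen are joined to each other. The C5-C9 bond forms, so a three-membered ring containing the nitrogen now shares that bond with a four-membered carbon ring. In the drawing of the product the only remaining double bond lies between C2 and C7.

The forecaster reasoned that closing the ring would destroy the stabilization of the delocalized five-membered ring. It thought that the two small fused rings would make the product costly as well. In the forecaster's view the hydroxy group should stabilize the reactant somewhat more than the product, which should raise the cost further. The forecaster concluded that the barrier would be very high. The forecaster argued that the product would lie high above the reactant, so the transition state should resemble the product. It therefore expected a late saddle point, with the new bond already contracted toward its final length but still somewhat longer than a finished single bond.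

The geometry comes before the energies. In the calculation the path runs in one stage, and the saddle point shows C5-C9 measuring 1.95 Å at the transition state, to be set beside C5-C9 measuring 1.50 Å at the product end of the path. How much bonding stands behind that distance is a separate question, and for it a convention is needed: the charges are IAO charges and the bond orders are of Wiberg's kind, in the IAO basis, at B3LYP-D3(BJ)/def2-SVP. The calculation gives a C5-C9 bond order of 0.32 at the transition state, and C5-C9 has covered 27% of the way to its product bond order. Around the carbon chain it gives a C5-C2 bond order of 1.26, a C2-C7 bond order of 1.51 and a C7-C9 bond order of 0.98. The two carbons that bond also differ in charge. The calculation finds C5 with a charge of -0.13 e at the reactant end of the path and C9 with a charge of 0.25 e. At the saddle point it finds C5 with a charge of -0.25 e at the transition state and C9 with a charge of 0.47 e.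

For the energies, barriers are counted from the minimum at the reactant end of the path; unless something else is named they are given in electronic energy, in the gas phase, at ωB97M-V/def2-TZVP//B3LYP-D3(BJ)/def2-SVP. The calculation gives a barrier of 96.8 kcal/mol in electronic energy above the minimum at the reactant end of the path at ωB97M-V/def2-TZVP//B3LYP-D3(BJ)/def2-SVP in the gas phase. For the bicyclic product it gives a reaction energy of 73.9 kcal/mol in electronic energy between the minima at the two ends of the path at ωB97M-V/def2-TZVP//B3LYP-D3(BJ)/def2-SVP in the gas phase.

The guesses can now be taken one at a time. On the length of the new bond, the blind forecast of 1.95 Å for C5-C9 at the transition state came out exactly right, which counts as a hit. On the place of the saddle point along the path, the blind forecast that the transition state would be late does not hold: the saddle point is early. On the height of the climb, the blind forecast of 65.0 kcal/mol for the barrier in electronic energy above the minimum at the reactant end of the path at ωB97M-V/def2-TZVP//B3LYP-D3(BJ)/def2-SVP in the gas phase came out 31.8 kcal/mol too low.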